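Exam question: for the step `CC(=O)Oc1ccc([C:9]#[N+:4][S-:1])cc1.[CH:3]#[CH:7]>>CC(=O)Oc1ccc(-[c:9]2[n:4][s:1][cH:7][cH:3]2)cc1`, how high is the barrier at each of three levels of theory, with one set of optimised structures serving all of them?

Two bonds have to be made, C9-C3 and S1-C7. No bond has to be broken outright: C9-N4 and C3-C7, both triple as drawn, remain as bonds of the new ring. In the chain C9, N4, S1 the formal charges stand on N4, positive, and on S1, negative. C9 carries the benzene ring, and the two ends of the chain, C9 and S1, meet the two carbons of the alkyne, C9 with C3 and S1 with C7. C3 and C7 each keep their hydrogen, and the ester group on the benzene ring keeps all its bonds as drawn. The product holds a five-membered ring of one sulfur, one nitrogen and three carbons.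

As drawn, from left to right, this step is a 1,3-dipolar cycloaddition of a nitrile sulfide to an alkyne.

The saddle point and the minima on both sides were optimised at B3LYP-D3(BJ)/def2-SVP, and each other level is a single point on those geometries. What barrier does each level give, what reaction energy does each give, and how far does each single point stand from the geometry's own level?

What follows is electronic energy at B3LYP-D3(BJ)/def2-SVP in the gas phase wherever nothing else is named, with each barrier counted from the separated molecules. The starting point is a barrier in electronic energy above the separated molecules at B3LYP-D3(BJ)/def2-SVP in the gas phase that comes to 6.5 kcal/mol. The single point with another basis set yields a barrier in electronic energy above the separated molecules at B3LYP-D3(BJ)/6-31G(d)//B3LYP-D3(BJ)/def2-SVP in the gas phase that comes to 6.2 kcal/mol. The single point with another functional and another basis set yields a barrier in electronic energy above the separated molecules at M06-2X/6-311+G(d,p)//B3LYP-D3(BJ)/def2-SVP in the gas phase that comes to 11.2 kcal/mol.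

Now the step as a whole, from the separated reactants to the product. The calculation finds a reaction energy of -82.5 kcal/mol in electronic energy between the separate, relaxed molecules of the two sides at B3LYP-D3(BJ)/def2-SVP in the gas phase. The single point with another basis set has a reaction energy of -83.6 kcal/mol in electronic energy between the separate, relaxed molecules of the two sides at B3LYP-D3(BJ)/6-31G(d)//B3LYP-D3(BJ)/def2-SVP in the gas phase. The remaining single point has a reaction energy of -80.5 kcal/mol in electronic energy between the separate, relaxed molecules of the two sides at M06-2X/6-311+G(d,p)//B3LYP-D3(BJ)/def2-SVP in the gas phase.

There remains the distance of each single point from the geometry's own level, taken in the same sequence. For the change of basis set, going from B3LYP-D3(BJ)/def2-SVP to B3LYP-D3(BJ)/6-31G(d)//B3LYP-D3(BJ)/def2-SVP, in electronic energy in the gas phase, moves the barrier, counted from the separated molecules, by 0.3 kcal/mol, which counts as about the same. For the change of both functional and basis set, going from B3LYP-D3(BJ)/def2-SVP to M06-2X/6-311+G(d,p)//B3LYP-D3(BJ)/def2-SVP, in electronic energy in the gas phase, raises the barrier, counted from the separated molecules, by 4.8 kcal/mol.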